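What happens to the bonds of this ring compound, and which atoms take part?

Let us begin with the drawing: `C=[C:9]1C[CH:3]=[N:7][C:5]1=O>>C=[C:9]1C[CH:3]1[N:7]=[C:5]=O`.

A carbon-carbon bond forms, a carbon-carbon bond breaks, a carbon-nitrogen single bond becomes a double bond and a carbon-nitrogen double bond becomes a single bond: this step and the other members of its class, steps that start from one molecule, taken from two public data sets and computed anew, share this pattern of bonds.

Of a structure only the changing bonds, and which of them have an atom in common, decide on membership; 10 non-hydrogen atoms is the largest member's size.

Now the groups on and next to those atoms. The reactant is a ring of five atoms: C3, N7, C5, C9 and one methylene carbon that stands between C9 and C3. C3 bears one hydrogen and is double-bonded to N7. N7 carries no hydrogen and links C3 to C5. C5 is a carbonyl carbon, bonded to N7 and C9 in the ring. C9 carries an exocyclic methylene group, a carbon-carbon double bond outside the ring.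

In the step, C9-C3 forms and C5-C9 breaks. C5-N7 rises to a double bond, and C3-N7 drops to a single bond. At the saddle point the reacting atoms C9, C3, N7 and C5 form a ring of four atoms. New in the product is a three-membered carbon ring of C3, C9 and the methylene carbon, with the exocyclic methylene group on C9; on C3 stands an isocyanate group, N7 double-bonded to C5, and C5 double-bonded to its oxygen.

Both barriers count from the minimum at the reactant end of the path, at B3LYP-D3(BJ)/def2-SVP in the gas phase, with geometries and harmonic frequencies of that level; in this class one molecule passes through the saddle point.

Vibrations keep half a quantum each even at absolute zero: the zero-point energy; its change on the way to the saddle point goes into the barrier.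

-2.7 kcal/mol: that is the correction of this step, whose barrier is 79.8 kcal/mol in electronic energy and 77.1 kcal/mol with zero-point energy.

Four in five of 139 counted steps of the class show a correction from -3.7 kcal/mol to -1.7 kcal/mol, median -2.6 kcal/mol; this step's correction lies inside that range.

With only the electronic barrier of a further step in hand: take off 2.6 kcal/mol, keep 1.1 kcal/mol as margin; at least four of five counted steps lay inside.

79.8 kcal/mol less 2.6 kcal/mol leaves 77.2 kcal/mol; computed: 77.1 kcal/mol; the gap, 0.1 kcal/mol, lies inside the margin.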